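`COCS(=O)(=O)[N:4]=[S@:2](C)[C:5](C)(C)[CH3:3]`

The drawn structure puts a methyl group and a tertiary carbon, C5, on the sulfur S2, and a double bond joins S2 to the nitrogen N4. N4 carries a sulfonyl group, which in turn bears a methoxymethyl group. C5 has two further methyl groups beside C3, and C3 is a third methyl carbon, holding the hydrogen H3. The reaction as drawn is `COCS(=O)(=O)[N:4]=[S@:2](C)[C:5](C)(C)[CH3:3]>>COCS(=O)(=O)[NH:4][S:2]C.C[C:5](C)=[CH2:3]`.

The step drawn here, read from left to right, is a syn elimination of a sulfilimine over five centres, the nitrogen taking the beta hydrogen, giving an alkene and a sulfenamide.

Reading the two sides against each other, the N-H bond H3-N4 forms, while H3-C3 and C5-S2 break. C3-C5 rises to a double bond. The sulfur ends up with its methyl group and a single bond to N4.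

From these structures one would expect N4 to serve as an internal base for H3 while the sulfur lets go of C5. The forecaster reasoned that the bond from sulfur to a tertiary carbon would be weakened from the start. It expected the new double bond to be well stabilised by the two methyl groups. It also argued that sulfur would release the carbon readily because the sulfur-nitrogen bond would be weak and polarised. The forecaster concluded that the barrier should be on the easier side. For the overall balance, the forecaster reasoned that a carbon-sulfur bond, a carbon-hydrogen bond and the weak sulfur-nitrogen bonding would be traded for a carbon-carbon pi bond, a nitrogen-hydrogen bond and a normal sulfur-nitrogen single bond. It expected a reaction energy below zero, though not strongly so, since a strong carbon-hydrogen bond would be lost.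

Any height for the climb needs a stated zero. Unless something else is named, barriers are counted from the reactant at its lowest located minimum and given in electronic energy, in the gas phase, at ωB97M-V/def2-TZVP//B3LYP-D3(BJ)/def2-SVP. The saddle point then stands at a barrier of 32.3 kcal/mol above the reactant at its lowest located minimum, in electronic energy at ωB97M-V/def2-TZVP//B3LYP-D3(BJ)/def2-SVP in the gas phase. The blind forecast of 27.0 kcal/mol for the barrier in electronic energy above the reactant at its lowest located minimum at ωB97M-V/def2-TZVP//B3LYP-D3(BJ)/def2-SVP in the gas phase lies 5.3 kcal/mol under the calculated value.

The path also has an end of its own on the reactant side, and that minimum offers a second starting point for the count. From there the climb comes out as a barrier of 32.3 kcal/mol above the minimum at the reactant end of the path, in electronic energy at ωB97M-V/def2-TZVP//B3LYP-D3(BJ)/def2-SVP in the gas phase.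

The next question is what the choice of method does to one and the same saddle point. Keeping the structures of the saddle point and of the minima on both sides as B3LYP-D3(BJ)/def2-SVP gave them, the barrier in electronic energy above the reactant at its lowest located minimum in the gas phase is 19.4 kcal/mol at B3LYP-D3(BJ)/def2-SVP, 24.8 kcal/mol at ωB97X-D/def2-SVP, 30.4 kcal/mol at ωB97X-D/def2-TZVP and 32.3 kcal/mol at ωB97M-V/def2-TZVP. Two of these steps can also be stated as shifts. Set against B3LYP-D3(BJ)/def2-SVP, ωB97X-D/def2-SVP//B3LYP-D3(BJ)/def2-SVP raises the barrier, counted from the reactant at its lowest located minimum, by 5.4 kcal/mol; both barriers are in electronic energy in the gas phase; set against B3LYP-D3(BJ)/def2-SVP, ωB97X-D/def2-TZVP//B3LYP-D3(BJ)/def2-SVP raises the barrier, counted from the reactant at its lowest located minimum, by 11.0 kcal/mol; both barriers are in electronic energy in the gas phase.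

The medium is the last thing varied, with two continuum models for each of two solvents. For the first solvent, at B3LYP-D3(BJ)/def2-SVP, in electronic energy, a conductor-like polarizable continuum model of acetonitrile in place of the gas phase raises the barrier, counted from the reactant at its lowest located minimum, by 1.6 kcal/mol; at B3LYP-D3(BJ)/def2-SVP, in electronic energy, the SMD (solvation model based on density) continuum model of acetonitrile in place of the gas phase raises the barrier, counted from the reactant at its lowest located minimum, by 1.5 kcal/mol. The second solvent comes next: at B3LYP-D3(BJ)/def2-SVP, in electronic energy, a conductor-like polarizable continuum model of toluene in place of the gas phase moves the barrier, counted from the reactant at its lowest located minimum, by 0.9 kcal/mol: the two values count as about the same; at B3LYP-D3(BJ)/def2-SVP, in electronic energy, the SMD (solvation model based on density) continuum model of toluene in place of the gas phase moves the barrier, counted from the reactant at its lowest located minimum, by 0.5 kcal/mol: the two values count as about the same.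

That leaves the far side of the saddle point. The step ends with a -0.7 kcal/mol reaction energy between the minima at the two ends of the path, in electronic energy at ωB97M-V/def2-TZVP//B3LYP-D3(BJ)/def2-SVP in the gas phase. The path also has a -9.2 kcal/mol reaction energy between the minima at the two ends of the path, in electronic energy at B3LYP-D3(BJ)/def2-SVP in the gas phase. The step further comes with a 5.7 kcal/mol reaction energy between the separate, relaxed molecules of the two sides, in electronic energy at ωB97M-V/def2-TZVP//B3LYP-D3(BJ)/def2-SVP in the gas phase. The blind forecast of -4.0 kcal/mol for the reaction energy in electronic energy between the separate, relaxed molecules of the two sides at ωB97M-V/def2-TZVP//B3LYP-D3(BJ)/def2-SVP in the gas phase lies 9.7 kcal/mol under the calculated value.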